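We put the reaction on the board: `O=C(Nc1cc(C(F)(F)F)cc(C(F)(F)F)c1)Nc1nccc[c:6]1[O-:2].C[CH2:1][Br:9]>>C[CH2:1][O:2][c:6]1cccnc1NC(=O)Nc1cc(C(F)(F)F)cc(C(F)(F)F)c1.[Br-:9]`. On the left, O2 carries the formal negative charge and is bonded to C6, a ring carbon. One ring neighbour of C6 carries a nitrogen of the urea chain, and the far end of that chain holds an aryl ring with two trifluoromethyl groups. In the bromoethane, C1 is a methylene carbon bearing a methyl group and Br9. Between the two sides, O2-C1 forms and C1-Br9 breaks, and on the right the negative charge sits on Br9 as bromide.

The drawing shows an SN2 attack on an alkyl halide by an aryloxide.

How high is the barrier of this step? And when we say "the barrier", which kind of energy do we mean, and which zero? Let us take these questions one at a time.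

To fix our terms, the scale is gas-phase electronic energy, from the separate molecules, unless said otherwise. A neural network potential named OrbMol v2 produced the geometries and energies. On this footing the saddle point carries a 3.3 kcal/mol barrier in electronic energy above the separate molecules. The path was followed from a single starting conformer.

Now we leave bare electronic energy for free energy. The low modes are treated after Grimme: each vibration's entropy lies between that of a harmonic oscillator and that of a free rotor, the softer the vibration the closer to the rotor, while zero-point energy and enthalpy stay harmonic. What does this change do to our number? The barrier measured from the separate molecules goes up by 15.1 kcal/mol as free energy (low modes treated after Grimme, 298 K, 1 atm) is used instead of electronic energy. The step now stands at an 18.4 kcal/mol barrier in free energy above the isolated molecules.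

Next, the zero itself. Two partners give us two places to count from, and we want to see how far apart those places lie. From the partners' complex the electronic barrier is 10.8 kcal/mol higher than from the separate molecules. The saddle point then carries a 14.1 kcal/mol barrier in electronic energy above the partners' complex. Beside it we can write a 15.5 kcal/mol barrier in free energy above the complex of the two partners. The potential imitates ωB97M-V/def2-TZVPD.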